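`CC(C)(C)[C:10]1=[C:3](c2ccncc2)[C:9](=[O:5])[C:6](=[O:1])[O:2]1`

We look at a five-membered ring with one oxygen in it, O2. A tert-butyl group sits on C10, a pyridyl ring sits on C3, and those two carbons share the ring double bond. C3 is bonded to the carbonyl carbon C9, which carries O5. C9 is bonded to a second carbonyl carbon, C6, which carries O1 and is bonded to O2. On the board the step reads `CC(C)(C)[C:10]1=[C:3](c2ccncc2)[C:9](=[O:5])[C:6](=[O:1])[O:2]1>>CC(C)(C)[C:10]([C:3](c1ccncc1)=[C:9]=[O:5])=[O:2].[C-:6]#[O+:1]`. The step drawn here, read from left to right, is a loss of carbon monoxide from a furan-2,3-dione to an alpha-oxoketene.

Let us read the changes from the drawing. O2-C6 breaks and C6-C9 breaks, so C6 departs with O1 as carbon monoxide. In the remaining chain, O2-C10 rises to a double bond, C9-C3 rises to a double bond and C3-C10 drops to a single bond.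

The forecaster reasoned that C6 would take on carbene-like character at the saddle point, and that this would be the source of the barrier. It reasoned that the ring oxygen and the neighbouring carbonyl should stabilize that carbon. The forecaster argued that two ring bonds would be traded for the triple bond of carbon monoxide and a cumulene. It expected the products to lie above the reactant in electronic energy.

We need one convention now: barriers are counted from the reactant at its lowest located minimum; unless something else is named they are given in electronic energy, in the gas phase, at ωB97M-V/def2-TZVP//B3LYP-D3(BJ)/def2-SVP. The climb to the saddle point comes out as a barrier of 33.7 kcal/mol in electronic energy above the reactant at its lowest located minimum at ωB97M-V/def2-TZVP//B3LYP-D3(BJ)/def2-SVP in the gas phase. The blind forecast of 33.0 kcal/mol for the barrier in electronic energy above the reactant at its lowest located minimum at ωB97M-V/def2-TZVP//B3LYP-D3(BJ)/def2-SVP in the gas phase was 0.7 kcal/mol too low, which counts as a hit.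

Now we go through the kinds of energy on the board. Zero-point energy is the vibrational energy that a molecule retains in its lowest vibrational state. With that term included, we write a barrier of 30.7 kcal/mol in electronic energy with zero-point energy above the reactant at its lowest located minimum at ωB97M-V/def2-TZVP//B3LYP-D3(BJ)/def2-SVP in the gas phase. Enthalpy is our next stop, with a barrier of 31.5 kcal/mol in enthalpy above the reactant at its lowest located minimum at ωB97M-V/def2-TZVP//B3LYP-D3(BJ)/def2-SVP in the gas phase. For free energy, the harmonic treatment gives a barrier of 28.8 kcal/mol in free energy (harmonic, 1 atm) above the reactant at its lowest located minimum at ωB97M-V/def2-TZVP//B3LYP-D3(BJ)/def2-SVP in the gas phase. Treating the low modes after Grimme, we have a barrier of 29.5 kcal/mol in free energy (low modes after Grimme, 1 atm) above the reactant at its lowest located minimum at ωB97M-V/def2-TZVP//B3LYP-D3(BJ)/def2-SVP in the gas phase. The standard state is our remaining choice, and the harmonic treatment there gives a barrier of 28.8 kcal/mol in free energy (harmonic, 1 M) above the reactant at its lowest located minimum at ωB97M-V/def2-TZVP//B3LYP-D3(BJ)/def2-SVP in the gas phase. Its partner with the low modes after Grimme is a barrier of 29.5 kcal/mol in free energy (low modes after Grimme, 1 M) above the reactant at its lowest located minimum at ωB97M-V/def2-TZVP//B3LYP-D3(BJ)/def2-SVP in the gas phase.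

Where does the step lead? The path ends with a reaction energy of 16.0 kcal/mol in electronic energy between the minima at the two ends of the path at ωB97M-V/def2-TZVP//B3LYP-D3(BJ)/def2-SVP in the gas phase. We also write a reaction energy of 16.0 kcal/mol in electronic energy between the separate, relaxed molecules of the two sides at ωB97M-V/def2-TZVP//B3LYP-D3(BJ)/def2-SVP in the gas phase. The geometry method gives a reaction energy of 22.4 kcal/mol in electronic energy between the minima at the two ends of the path at B3LYP-D3(BJ)/def2-SVP in the gas phase. The blind forecast of 9.0 kcal/mol for the reaction energy in electronic energy between the separate, relaxed molecules of the two sides at ωB97M-V/def2-TZVP//B3LYP-D3(BJ)/def2-SVP in the gas phase was 7.0 kcal/mol too low.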